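`C[C:2]1=[CH:8][C@@H:4]2[CH2:1][CH2:9][C@H:5]1[C:11](C)=[C:6]2C#N`

Look for C4-C1 and C5-C9 in `C[C:2]1=[CH:8][C@@H:4]2[CH2:1][CH2:9][C@H:5]1[C:11](C)=[C:6]2C#N>>C[c:2]1[cH:5][c:11](C)[c:6](C#N)[cH:4][cH:8]1.[CH2:9]=[CH2:1]`: which bonds have to be made, and which broken? As drawn, from left to right, this step is a retro-Diels-Alder loss of an alkene from a bicyclooctadiene to an arene. C4-C1 and C5-C9 are the two that break. And what is made? Between atoms that were apart, nothing forms. C9-C1 rises to a double bond, and that pair of carbons leaves as ethene, `[CH2:9]=[CH2:1]`. What is the reactant? `C[C:2]1=[CH:8][C@@H:4]2[CH2:1][CH2:9][C@H:5]1[C:11](C)=[C:6]2C#N` has a six-membered carbon ring of C2, C8, C4, C6, C11 and C5, with double bonds C8-C2 and C11-C6. C4 and C5 are its bridgeheads, each with one hydrogen, and the two methylene carbons C1 and C9 span them. Where do the substituents stand? C2 and C11 each carry a methyl group, C6 carries the cyano group, and C8 carries a hydrogen. The other product, `C[c:2]1[cH:8][cH:4][c:6](C#N)[c:11](C)[cH:5]1`, is the arene: all six bonds of its ring are arene bonds, among them C4-C8, C4-C6, C2-C5 and C5-C11, which are single in the reactant. The cyano group on C6 is para to the methyl group on C2 and ortho to the methyl group on C11. Barriers are told in electronic energy, at B3LYP-D3(BJ)/def2-SVP; as its zero a barrier has the reactant at its lowest located minimum; a solvent model enters by single points alone, on the geometries optimised in the gas phase. For this step a barrier of 31.6 kcal/mol in the gas phase stands beside one of 31.4 kcal/mol in a conductor-like polarizable continuum model of toluene; that makes a shift of -0.2 kcal/mol. In the class as counted, 158 steps, a median shift of -0.4 kcal/mol is found, and a span of -0.6 kcal/mol to -0.1 kcal/mol for eight of ten; this step, itself counted, lies within that span. If a further step of this class is in question, take 0.4 kcal/mol off its barrier in the gas phase to estimate the one in the conductor-like model of toluene; that estimate has a margin of 0.3 kcal/mol, the span's greatest distance from the median; the margin speaks of the shift alone and leaves open whether the continuum model is right; with 0.3 kcal/mol of margin on 0.4 kcal/mol, eight cases of ten share the sign of the shift, while its size runs from -0.6 kcal/mol to -0.1 kcal/mol. Worked through for this step, 31.6 kcal/mol less 0.4 kcal/mol equals 31.2 kcal/mol; computed in the conductor-like model of toluene, the barrier is 31.4 kcal/mol, a distance of 0.2 kcal/mol, inside the margin; the barrier in the gas phase, left as it is, lies just as far from the value computed in the conductor-like model of toluene, 0.2 kcal/mol.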